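A: Begin with what the forecaster could see: the drawn reactant `O=C1CCNOC1=O`, the two products `C=C` and `O=C1NOC1=O`, and the list of bonds that change. It saw no energy, no length and no geometry from any calculation.

B: And what do the drawings alone say?

A: The labelled reaction is `O=C1O[NH:6][CH2:4][CH2:2][C:1]1=O>>[CH2:2]=[CH2:4].O=C1O[NH:6][C:1]1=O`. C2-C1 breaks, C4-N6 breaks, and N6-C1 forms. C2 and C4 are the two methylene carbons, and they leave as the alkene. What remains is a four-membered ring holding the nitrogen, the oxygen and both carbonyl carbons.

B: How did the argument run from there to a barrier?

A: The forecaster judged that neither breaking bond carries any special help toward cleavage. It reasoned that the contracted ring would cost much energy, and that the alkene would repay only part of it. A very costly climb was therefore expected.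

B: What about the look of the saddle point?

A: The forecaster reasoned that a step so costly overall should have a late transition state. Both breaking bonds were expected to be stretched a long way there. Of the two, C2-C1 was expected to be the more stretched.

B: Then let us go through the geometry. Where does the carbon-carbon bond stand?

A: The optimised structures have C2-C1 measuring 1.52 Å at the reactant end of the path and C2-C1 measuring 2.04 Å at the transition state. On that distance, the forecast of 2.30 Å for C2-C1 came out 0.26 Å too long.

B: Now the carbon-nitrogen bond that opens.

A: Here the calculation finds C4-N6 measuring 1.46 Å at the reactant end of the path and C4-N6 measuring 2.00 Å at the transition state. The forecast of 2.20 Å for C4-N6 came out 0.20 Å too long.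

B: What of the closing contact?

A: The saddle point shows N6-C1 measuring 1.65 Å, and the same pair of atoms ends as N6-C1 measuring 1.42 Å at the product end of the path. The reacting atoms form a ring of four atoms at the transition state.

B: Which motion carries the system over the top?

A: The computed structure has a single imaginary frequency of 591i cm-1. Within it, of the stretching of the three forming and breaking bonds in the imaginary mode, C4-N6 makes up 51%, and of the stretching of the three forming and breaking bonds in the imaginary mode, C2-C1 makes up 41%.

B: Distances are one measure. How far have the bonds come in bond order?

A: A word on definitions: charges are IAO charges and bond orders are Wiberg bond orders in the IAO basis, at B3LYP-D3(BJ)/def2-SVP. By that measure, the three forming and breaking bonds have made 62% of their change in bond order on average at the transition state. For the alkene in the making the calculation has C4-C2 with a bond order of 1.37. As to where the saddle point lies on the path, the blind forecast that the transition state would be late holds: this is a late transition state.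

B: That leaves the energies. How are they counted?

A: The convention: energies are given in electronic energy at ωB97M-V/def2-TZVP//B3LYP-D3(BJ)/def2-SVP in the gas phase, unless something else is named, and a barrier is counted from the minimum at the reactant end of the path. From end to end the step comes with a 28.7 kcal/mol reaction energy in electronic energy between the minima at the two ends of the path at ωB97M-V/def2-TZVP//B3LYP-D3(BJ)/def2-SVP in the gas phase.

B: How high is the climb?

A: The saddle point stands for a barrier of 69.2 kcal/mol in electronic energy above the minimum at the reactant end of the path at ωB97M-V/def2-TZVP//B3LYP-D3(BJ)/def2-SVP in the gas phase. For this quantity, the blind forecast of 70.0 kcal/mol for the barrier in electronic energy above the minimum at the reactant end of the path at ωB97M-V/def2-TZVP//B3LYP-D3(BJ)/def2-SVP in the gas phase came out 0.8 kcal/mol too high, which counts as a hit.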